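`O=[C:3]1[CH2:9][C@@:4](c2ccccc2)(c2ccc(Cl)cc2)[O:8]1`

A phenyl ring and a para-chlorophenyl ring sit on one carbon, C4, in the reaction as drawn: `O=[C:3]1[CH2:9][C@@:4](c2ccccc2)(c2ccc(Cl)cc2)[O:8]1>>O=[C:3]=[O:8].Clc1ccc([C:4](c2ccccc2)=[CH2:9])cc1`. Next to C4 stands a methylene carbon, C9, with its two hydrogens, and next to C9 stands the carbonyl carbon C3. As drawn, from left to right, this step is a loss of carbon dioxide from a beta-lactone ([2+2] cycloreversion to an alkene).

The left side holds one molecule, `O=[C:3]1[CH2:9][C@@:4](c2ccccc2)(c2ccc(Cl)cc2)[O:8]1`. Its core is a four-membered ring of three carbons and one oxygen. C3 carries the carbonyl oxygen and is also bonded to the ring oxygen O8, an ester carbon held inside the ring. O8 links back to C4, and C4 has four different partners: the phenyl ring, the para-chlorophenyl ring, C9 and O8. C4 is a stereocentre in this drawing. The chlorine stands on the ring carbon opposite the point where that ring joins C4.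

The right side holds two molecules. One is `O=[C:3]=[O:8]`, made of C3, O8 and the former carbonyl oxygen, with C3 in the middle. The other is the alkene `[CH2:9]=[C:4](c1ccccc1)c1ccc(Cl)cc1`, with C4 as its diaryl end and C9 as its methylene end.

Two bonds break: C9-C3 and C4-O8. No pair of atoms on the product side is joined that was unjoined on the left. C9-C4 rises to a double bond, and O8-C3 rises to a double bond. In the alkene C4 is a doubly bonded carbon with three neighbours, and the stereocentre is gone.

One set of geometries, optimised at B3LYP-D3(BJ)/def2-SVP, serves both levels; the energies are electronic, in the gas phase; by reaction energy is meant the difference between the separate, relaxed molecules of the two sides. At B3LYP-D3(BJ)/def2-SVP this step's reaction energy is -12.1 kcal/mol; at B3LYP-D3(BJ)/def2-TZVP it is -18.1 kcal/mol; the shift is -6.0 kcal/mol. Over 172 counted steps of this class, the shift has its median at -6.0 kcal/mol; -6.7 kcal/mol to -5.1 kcal/mol holds eight of ten; this step is among those counted and lies inside that span. Given a further step of the class, the estimate of the reaction energy at B3LYP-D3(BJ)/def2-TZVP is the value at B3LYP-D3(BJ)/def2-SVP less 6.0 kcal/mol, give or take 0.9 kcal/mol (how far the span above reaches from its median); it is the shift's spread that the margin measures: how near either level comes to the true value is another matter. Worked on this step, -12.1 kcal/mol less 6.0 kcal/mol makes -18.1 kcal/mol: the value at B3LYP-D3(BJ)/def2-TZVP, to the tenth.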